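Groups on and next to the reacting atoms, straight from the drawing: `C[C@@]1([N+](=O)[O-])C[C@@H:1]2[C:3](=O)[O:9][C@H:8]1[CH:2]=[CH:6]2>>O=[C:3]=[O:9].C[C@@]1([N+](=O)[O-])C[CH:1]=[CH:6][CH:2]=[CH:8]1`. The step drawn here, read from left to right, is a retro-Diels-Alder loss of carbon dioxide from the bicyclic adduct of a 2-pyrone and an alkene. C1 carries one hydrogen and is bonded to C3, C6 and a ring methylene. C8 also carries one hydrogen and is bonded to O9, C2 and the ring carbon bearing a methyl group and a nitro group. That substituted carbon is bonded to the methylene on its other side. C3 is a carbonyl carbon, and with O9 it makes the two-atom bridge between C1 and C8. The other bridge is the double bond C2-C6, each of its carbons with one hydrogen, C2 on C8 and C6 on C1. Two bonds break: C1-C3 and C8-O9. Note that C3 and O9 leave as one molecule, and O9-C3 rises to a double bond. In the ring left behind, C1-C6 rises to a double bond, C2-C8 rises to a double bond, and C6-C2 drops to a single bond. C1 and C8 are stereocentres in the adduct and alkene carbons in `C[C@]1([N+](=O)[O-])C=CC=CC1`, whose ring has six members. Every barrier is taken from the reactant at its lowest located minimum; the barriers told here are electronic energies, all at B3LYP-D3(BJ)/def2-SVP; nothing was optimised in a solvent model: the gas-phase geometries are kept, and the energy in such a model is computed on them as they are. This step's barrier is 32.1 kcal/mol in the gas phase and 31.3 kcal/mol in a conductor-like polarizable continuum model of toluene, and the shift is -0.8 kcal/mol. Looking at all 400 counted steps of this class, the median of the shifts is -0.9 kcal/mol, and -1.2 kcal/mol to -0.3 kcal/mol is the span of eight in ten; this step belongs to those counted and lies within that span. Should a further step of the class come up, to get the barrier in the conductor-like model of toluene, take 0.9 kcal/mol off the one in the gas phase; the margin on that is 0.6 kcal/mol, the span's greatest distance from the median; the margin tells how well the one medium's barrier can stand in for the other's, nothing on the continuum model's accuracy; more than half of the median shift is margin here (0.6 kcal/mol of 0.9 kcal/mol): the direction carries to a further step, the size much less so. For the step at hand, 32.1 kcal/mol less 0.9 kcal/mol gives 31.2 kcal/mol, beside 31.3 kcal/mol computed in the conductor-like model of toluene; the two lie 0.1 kcal/mol apart, inside the margin; the barrier in the gas phase, left as it is, lies 0.8 kcal/mol from the value computed in the conductor-like model of toluene. On the same geometries the more reliable ωB97M-V/def2-TZVP gives this step a gas-phase barrier of 39.2 kcal/mol.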